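`O=[C:6]=[CH:2]F.CC(C(C)C)=[C:1]=[O:9]`

Notes on this one, for later. Fluorine and a hydrogen sit on C2, and next to it C6 carries nothing but its own oxygen; on the other molecule, a methyl group and an isopropyl group sit on the carbon next to C1, and O9 is the only other neighbour of C1. The reaction as drawn: `O=[C:6]=[CH:2]F.CC(C(C)C)=[C:1]=[O:9]>>C/C(C(C)C)=[C:1]1\[C@H:2](F)[C:6](=O)[O:9]1`. As drawn, from left to right, this step is a [2+2] cycloaddition of two ketenes to a 4-alkylidene beta-lactone (the diketene type).

Now each molecule in turn. In `O=[C:6]=[CH:2]F`, the fluorine-bearing ketene, C6 is the middle carbon of the ketene unit, with one double bond to C2 and one to an unlabelled oxygen. In `CC(C(C)C)=[C:1]=[O:9]`, the ketene with the two alkyl groups, C1 is the middle carbon, with one double bond to O9 and one to the unlabelled carbon that holds the methyl and isopropyl groups. That unlabelled carbon and the oxygen on C6 are outside the bond changes.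

Two bonds form here, and they cross between the molecules: C2-C1 joins the fluorine-bearing carbon to the middle carbon of the other ketene, and C6-O9 joins the middle carbon of the fluorine-bearing ketene to the oxygen of the other. C2-C6 drops to a single bond. C1-O9 drops to a single bond.

New in the product is a four-membered ring of C1, C2, C6 and O9. C2 now bears hydrogen, fluorine and two ring neighbours, and it is drawn as a stereocentre. C6 is the carbonyl carbon of the ring, and C1 holds the exocyclic double bond, drawn with a defined geometry.

Barriers from the separated molecules, in electronic energy, in the gas phase, on geometries optimised at B3LYP-D3(BJ)/def2-SVP. 12.3 kcal/mol at B3LYP-D3(BJ)/def2-SVP, 14.6 kcal/mol at ωB97M-V/def2-TZVP: this step's barrier moves by +2.3 kcal/mol between the two. Eight of ten of the 266 steps of its class computed alike show a move between +0.7 kcal/mol and +3.4 kcal/mol, with a median of +2.4 kcal/mol: this step lies inside that span. A next step of this class computed alike: its barrier at B3LYP-D3(BJ)/def2-SVP plus the class's median, give or take 1.7 kcal/mol, is what to expect at ωB97M-V/def2-TZVP: it held in eight of ten or more of these steps. For this step too the sum came within the allowance: 14.7 kcal/mol, 0.1 kcal/mol from its barrier at ωB97M-V/def2-TZVP.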